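The forecaster saw the structures, the bonds that change, the level, the medium and what was asked. It saw no number from the calculation: no energy, no length, no bond order.

The drawn reaction is `C1C[N+:8]([O-:1])=[CH:7]C1.c1coc(C[C:6]#[CH:9])n1>>c1coc(C[C:6]2=[CH:9][C@H:7]3CCC[N:8]3[O:1]2)n1`. As drawn, from left to right, this step is a 1,3-dipolar cycloaddition of a nitrone to an alkyne. Partner A is `[O-:1][N+:8]1=[CH:7]CCC1`, which bears O1, C7 and N8, and partner B is `[CH:9]#[C:6]Cc1ncco1`, which bears C6 and C9.

What do the structures show? Partner A is a ring of five atoms in which N8 carries O1 and stands double-bonded to C7. Partner B holds a triple bond between C6 and C9. C9 is the terminal carbon, and C6 carries a methylene group that leads to another ring of five atoms, with one oxygen and one nitrogen in it. Two bonds form, C7-C9 and O1-C6. They close a new ring of five atoms through O1, C6, C9, C7 and N8. C7-N8 drops to a single bond, and C9-C6 is left as a double bond.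

What would somebody make of this from the drawing alone? The forecaster judged the alkyne to be unactivated. It reasoned that the group on C6 was attached through a saturated carbon, so that it would neither conjugate with the triple bond nor strongly polarize it. The forecaster pictured the nitrone as a relatively electron-rich dipole. With no strong donor-acceptor match, the barrier should be that of unactivated partners and should stand somewhat above that of a well-matched pair. The transition state should lie midway along the path. The forecaster mistook C7 for the more nucleophilic end of the dipole, which in a nitrone is the oxygen, and so reasoned that the C7-C9 distance should be the shorter of the two forming distances.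

Does one saddle point join the two ends? The path runs in one stage. The saddle point carries a single imaginary frequency of 438i cm-1. Of the stretching of the two forming bonds in the imaginary mode, C7-C9 makes up 55%, and of the stretching of the two forming bonds in the imaginary mode, O1-C6 makes up 45%.

How long are the new bonds at that point? The optimised structure has C7-C9 measuring 2.17 Å at the transition state. The forecast of 2.15 Å for C7-C9 is 0.02 Å shorter than the calculated value and counts as a hit. The carbon-oxygen contact comes next, with O1-C6 measuring 2.11 Å. The forecast of 2.30 Å for O1-C6 is 0.19 Å longer than the calculated value. The guess that C7-C9 would be the shorter of the two forming distances does not hold. The finished ring has C7-C9 measuring 1.51 Å at the product end of the path and O1-C6 measuring 1.36 Å.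

Which frontier orbitals face each other? The calculation places the HOMO of partner A at -5.8 eV at B3LYP-D3(BJ)/def2-SVP and the LUMO of partner A at -0.4 eV at B3LYP-D3(BJ)/def2-SVP. Across from them stand the HOMO of partner B at -6.8 eV at B3LYP-D3(BJ)/def2-SVP and the LUMO of partner B at -0.3 eV at B3LYP-D3(BJ)/def2-SVP. The gap from the HOMO of partner A to the LUMO of partner B at B3LYP-D3(BJ)/def2-SVP, 5.5 eV, is smaller than the gap from the HOMO of partner B to the LUMO of partner A at B3LYP-D3(BJ)/def2-SVP, 6.4 eV.

What does it cost to bring the partners into the shape of the saddle point? Unless the sentence names something else, read every energy as free energy (low modes after Grimme, 1 atm) at ωB97X-D/def2-TZVP on geometries from B3LYP-D3(BJ)/def2-SVP in the gas phase and every barrier as measured from the complex of the two partners. Reshaping each partner has its price: the electronic distortion energy of partner B at B3LYP-D3(BJ)/def2-SVP in the gas phase, 11.6 kcal/mol, is smaller than that of partner A, 13.7 kcal/mol. Against that price stands an electronic interaction energy of -20.8 kcal/mol between the two distorted partners at the transition state at B3LYP-D3(BJ)/def2-SVP in the gas phase.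

How high is the barrier? With the saddle point and the minima on both sides kept as optimised at B3LYP-D3(BJ)/def2-SVP, the barrier in free energy (low modes after Grimme, 1 atm) above the complex of the two partners in the gas phase comes to 17.8 kcal/mol at B3LYP-D3(BJ)/def2-SVP, 19.7 kcal/mol at B3LYP-D3(BJ)/def2-TZVP, 18.0 kcal/mol at M06-2X/6-31G(d), 17.2 kcal/mol at PBE0-D3(BJ)/def2-TZVP and 21.9 kcal/mol at ωB97X-D/def2-TZVP. The blind forecast of 22.0 kcal/mol for the barrier in free energy (low modes after Grimme, 1 atm) above the complex of the two partners at ωB97X-D/def2-TZVP//B3LYP-D3(BJ)/def2-SVP in the gas phase lies 0.1 kcal/mol over the calculated value and counts as a hit.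

What lies beyond the saddle point? The step ends in the bicyclic product `C1=C(Cc2ncco2)ON2CCC[C@H]12`, with a reaction energy of -37.0 kcal/mol between the minima at the two ends of the path, in free energy (low modes after Grimme, 1 atm) at ωB97X-D/def2-TZVP//B3LYP-D3(BJ)/def2-SVP in the gas phase.

One question remains, the look of the saddle point on the path. By bond order is meant the Wiberg bond order in the IAO basis, by charge the IAO charge, at B3LYP-D3(BJ)/def2-SVP. The two new bonds stand at a C7-C9 bond order of 0.35 at the transition state and an O1-C6 bond order of 0.30. The bonds of the starting molecules show a C7-N8 bond order of 1.36, a C9-C6 bond order of 2.49 and an O1-N8 bond order of 1.23. Set against the whole path, C7-C9 stands at 35% of its change in bond order, and O1-C6 stands at 29% of its change in bond order. On average the two forming bonds stand at 32% of their change in bond order. The blind forecast that the transition state would be central does not hold: the transition state is early.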